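In `CCC[C:9]#[N+:4][S-:5].C/[N:6]=[CH:2]/CC(F)F>>CCC[C:9]1=[N:4][S:5][N:6](C)[C@@H:2]1CC(F)F`, the bonds C9-C2 and S5-N6 have to be made, one between two carbons and the other between sulfur and nitrogen. The drawing shows no bond that breaks outright. C2-N6 drops to a single bond, and C9-N4, drawn triple on the left, is drawn double on the right. The step drawn here, read from left to right, is a 1,3-dipolar cycloaddition of a nitrile sulfide to an imine. This way round is one of two ways in which these two partners could add; calculation alone does not settle which way such partners take in an experiment. Here partner A is `CCC[C:9]#[N+:4][S-:5]`, which bears N4, S5 and C9, and partner B is `C/[N:6]=[CH:2]/CC(F)F`, which bears C2 and N6. In partner A, a propyl group stands on C9, N4 carries the formal positive charge and S5 the formal negative charge. In partner B, a methyl group stands on N6, and C2 carries one hydrogen and a difluoroethyl group. The product is a five-membered ring. Its bonds link C9 to N4, N4 to S5, S5 to N6, N6 to C2 and C2 back to C9.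

What separates the reacting atoms at the saddle point of this step? The optimised structure has lengths of 2.08 Å for C9-C2 and 2.57 Å for S5-N6 at the transition state. The end of the path has a C9-C2 distance of 1.54 Å at the product end of the path and an S5-N6 distance of 1.76 Å. Bond orders are Wiberg bond orders in the IAO basis, at B3LYP-D3(BJ)/def2-SVP. How far has each new bond come at the saddle point? There, C9-C2 has covered 40% of the way to its product bond order at the transition state, and S5-N6 has covered 32% of the way to its product bond order. What has become of C9-N4 and C2-N6 at that same point? The computed structure has a bond order of 2.09 for C9-N4 and a bond order of 1.56 for C2-N6. Where does this point lie between the two ends? The two forming bonds have made 36% of their change in bond order on average, and this is an early transition state. Along the path the bonds change in one stage, with a synchronicity of 0.89 at the transition state.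

The energies come next. Here the level is M06-2X/def2-TZVP//B3LYP-D3(BJ)/def2-SVP in the gas phase, energies are told in enthalpy and a barrier is measured from the separated molecules, save where something else is named. Which pairing of frontier orbitals lies closer? For these two partners, the gap from the HOMO of partner A to the LUMO of partner B at B3LYP-D3(BJ)/def2-SVP, 5.2 eV, is smaller than the gap from the HOMO of partner B to the LUMO of partner A at B3LYP-D3(BJ)/def2-SVP, 6.9 eV. What does it cost to bend each partner into its shape at the saddle point? For this bending, the electronic distortion energy of partner A at B3LYP-D3(BJ)/def2-SVP in the gas phase, 20.1 kcal/mol, is larger than that of partner B, 11.5 kcal/mol. Opposite this cost stands an electronic interaction energy of -22.0 kcal/mol between the two distorted partners at the transition state at B3LYP-D3(BJ)/def2-SVP in the gas phase. How high is the climb for the whole step? The calculation gives a barrier of 18.5 kcal/mol at M06-2X/def2-TZVP//B3LYP-D3(BJ)/def2-SVP in the gas phase, in enthalpy, above the separated molecules. Where does the step end? The ring product lies at the end of the path, with a -28.8 kcal/mol reaction energy at M06-2X/def2-TZVP//B3LYP-D3(BJ)/def2-SVP in the gas phase, in enthalpy, between the separate, relaxed molecules of the two sides.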